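I start with what the forecaster could see. It saw the structures, the bonds that change, the level and the medium. It saw no number of the calculation. So I put the same drawing in front of me: `C[C:4](C)=[S+:6][O-:2].CC(C)(C)C[C:7]#[CH:9]>>CC(C)(C)C[C:7]1=[CH:9][O:2][S:6][C:4]1(C)C`.

The step drawn here, read from left to right, is a 1,3-dipolar cycloaddition of a sulfine (a thiocarbonyl oxide) to an alkyne.

Partner A is `C[C:4](C)=[S+:6][O-:2]`, which bears O2, C4 and S6, and partner B is `[CH:9]#[C:7]CC(C)(C)C`, which bears C7 and C9.

I read the drawing atom by atom. S6 stands between C4 and O2. C4 carries two methyl groups and a double bond to S6. S6 has the formal positive charge and O2 the formal negative charge. C9 is the terminal alkyne carbon and carries a hydrogen. C7 is the internal alkyne carbon and carries the neopentyl group. Two bonds form: C4-C7 and O2-C9. C4-S6 drops to a single bond. C7-C9 is triple in partner B and double in the product. The product has a five-membered ring of C4, S6, O2, C9 and C7. That much is fixed.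

Now the forecaster's reasoning, in brief. The forecaster reasoned that the methyl groups on C4 and the neopentyl group on C7 would keep C4-C7 long at the transition state. It reasoned that the open terminal carbon C9 would let O2 come in closer. The forecaster argued that the alkyne had only an alkyl group and no activating substituent. It expected the linear alkyne to have to bend on the way to the transition state. It judged that these costs would set the height of the barrier. The forecaster reasoned that partial, uneven bond formation would put the transition state in a central place on the path.

I go to the saddle point and take the carbon contact. The optimised structure has a C4-C7 distance of 2.31 Å at the transition state. The forecast of 2.38 Å for C4-C7 came out 0.07 Å too long, which counts as a hit.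

Next I take the oxygen contact. The same structure has an O2-C9 distance of 2.05 Å. The forecast of 2.02 Å for O2-C9 came out 0.03 Å too short, which counts as a hit.

I need the end points for scale. The calculation ends on a C4-C7 distance of 1.54 Å at the product end of the path and an O2-C9 distance of 1.36 Å.

Lengths alone leave me short of a measure of progress. The bond orders are of Wiberg's kind, in the IAO basis and the charges are IAO charges, at B3LYP-D3(BJ)/def2-SVP. The saddle point has C4-C7 with a bond order of 0.31 at the transition state and O2-C9 with a bond order of 0.35. C4-C7 and O2-C9 are about equally far along at the transition state, and I note a synchronicity of 0.98 at the transition state. The old bonds come next, with C4-S6 with a bond order of 1.30 at the transition state and C7-C9 with a bond order of 2.45. The path runs in one stage. On average the two forming bonds stand at 32% of their change in bond order at the transition state.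

Now the position of the saddle point on the path. The blind forecast that the transition state would be central does not hold: the saddle point is early.

I check the charges on the atoms of the new bond to oxygen. I set O2 with a charge of -0.80 e at the reactant end of the path beside O2 with a charge of -0.69 e at the transition state. Then I do the same for its carbon partner, with C9 with a charge of -0.25 e at the reactant end of the path and C9 with a charge of -0.14 e at the transition state.

On to energy. Energies are given in electronic energy at ωB97M-V/def2-TZVP//B3LYP-D3(BJ)/def2-SVP in the gas phase, unless something else is named, and a barrier is counted from the separated molecules.

What does bending the partners cost? The electronic distortion energy of partner A at B3LYP-D3(BJ)/def2-SVP in the gas phase, 15.8 kcal/mol, is larger than that of partner B, 11.2 kcal/mol. Against that cost stands an electronic interaction energy of -11.0 kcal/mol between the two distorted partners at the transition state at B3LYP-D3(BJ)/def2-SVP in the gas phase.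

The orbitals come next. The gap from the HOMO of partner A to the LUMO of partner B at B3LYP-D3(BJ)/def2-SVP, 7.3 eV, is larger than the gap from the HOMO of partner B to the LUMO of partner A at B3LYP-D3(BJ)/def2-SVP, 5.5 eV.

I look at the far end of the step. The calculation gives a reaction energy in electronic energy between the separate, relaxed molecules of the two sides at ωB97M-V/def2-TZVP//B3LYP-D3(BJ)/def2-SVP in the gas phase that comes to -43.4 kcal/mol.

Then I surround the molecules with a continuum. Going from the gas phase to the SMD (solvation model based on density) continuum model of acetonitrile at B3LYP-D3(BJ)/def2-SVP, in electronic energy, raises the barrier, counted from the separated molecules, by 2.9 kcal/mol. Going from the gas phase to the SMD (solvation model based on density) continuum model of toluene at B3LYP-D3(BJ)/def2-SVP, in electronic energy, raises the barrier, counted from the separated molecules, by 1.9 kcal/mol.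

Last, the climb itself. Keeping the structures of the saddle point and of the minima on both sides as B3LYP-D3(BJ)/def2-SVP gave them, the barrier in electronic energy above the separated molecules in the gas phase is 15.9 kcal/mol at B3LYP-D3(BJ)/def2-SVP, 23.0 kcal/mol at PBE0-D3(BJ)/def2-TZVP, 23.1 kcal/mol at ωB97X-D/6-311+G(d,p), 28.7 kcal/mol at ωB97X-D/def2-TZVP and 25.8 kcal/mol at ωB97M-V/def2-TZVP. The blind forecast of 24.0 kcal/mol for the barrier in electronic energy above the separated molecules at ωB97M-V/def2-TZVP//B3LYP-D3(BJ)/def2-SVP in the gas phase came out 1.8 kcal/mol too low, which counts as a hit.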